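Take the reaction as drawn and ask what sits on the atoms that react: `O=[C:4]=[C:3](F)F.COC(OC)[C:9]#[C:2]C(F)(F)F>>COC(OC)[C:9]1=[C:2](C(F)(F)F)[C:4](=O)[C:3]1(F)F`. In the ketene, C4 carries the oxygen and C3 carries two fluorines. On the alkyne, C2 bears the trifluoromethyl group, and C9 bears a carbon with two methoxy groups and one hydrogen. Which bonds have to change? Two bonds form, C3-C9 and C4-C2. C3-C4, drawn double in the ketene, drops to a single bond, and C2-C9, drawn triple, stands as a double bond in the product. The step drawn here, read from left to right, is a [2+2] cycloaddition of a ketene with an alkyne to a cyclobutenone.

Where does the calculation come in? The saddle point and the minima on both sides were optimised at B3LYP-D3(BJ)/def2-SVP, and every other level you meet today is a single point on those geometries. Two things are open for you. How high is the barrier? And how far does that number differ from one level to another?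

What follows is electronic energy at B3LYP-D3(BJ)/def2-SVP in the gas phase, with each barrier counted from the separated molecules, wherever nothing else is named. What does it take to reach the saddle point? The optimised structure comes with a 1.0 kcal/mol barrier at B3LYP-D3(BJ)/def2-SVP in the gas phase, in electronic energy, above the separated molecules. And the step as a whole? Here you have a -78.6 kcal/mol reaction energy at B3LYP-D3(BJ)/def2-SVP in the gas phase, in electronic energy, between the separate, relaxed molecules of the two sides. And once the two molecules have met, how high is the climb that remains? You get an 11.3 kcal/mol barrier at B3LYP-D3(BJ)/def2-SVP in the gas phase, in electronic energy, above the complex of the two partners. Counted from the complex of the two partners the barrier in electronic energy at B3LYP-D3(BJ)/def2-SVP in the gas phase is 10.3 kcal/mol higher than counted from the separated molecules. One caution: in a basis of this size each partner borrows the other's basis functions once the two are close, which lowers the complex and the transition state by a few kcal/mol against the separated molecules (basis-set superposition).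

Now leave the geometries as they are. Take M06-2X/6-311+G(d,p) next. What does it give you for the saddle point? The calculation arrives at a 5.5 kcal/mol barrier at M06-2X/6-311+G(d,p)//B3LYP-D3(BJ)/def2-SVP in the gas phase, in electronic energy, above the separated molecules. For the step as a whole you now have a -76.0 kcal/mol reaction energy at M06-2X/6-311+G(d,p)//B3LYP-D3(BJ)/def2-SVP in the gas phase, in electronic energy, between the separate, relaxed molecules of the two sides. Going from B3LYP-D3(BJ)/def2-SVP to M06-2X/6-311+G(d,p)//B3LYP-D3(BJ)/def2-SVP, in electronic energy in the gas phase, raises the barrier, counted from the separated molecules, by 4.5 kcal/mol.

Keep the functional and change the basis set: what about M06-2X/def2-TZVP? That single point returns a 7.2 kcal/mol barrier at M06-2X/def2-TZVP//B3LYP-D3(BJ)/def2-SVP in the gas phase, in electronic energy, above the separated molecules. The whole step comes out with a -73.2 kcal/mol reaction energy at M06-2X/def2-TZVP//B3LYP-D3(BJ)/def2-SVP in the gas phase, in electronic energy, between the separate, relaxed molecules of the two sides. Going from B3LYP-D3(BJ)/def2-SVP to M06-2X/def2-TZVP//B3LYP-D3(BJ)/def2-SVP, in electronic energy in the gas phase, raises the barrier, counted from the separated molecules, by 6.2 kcal/mol.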